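Fluorine stands next to a reacting atom in `O=[C:5]1[C@@H:6]2C[C@H](F)[C@@H:4]([CH:7]=[CH:8]2)[O:1]1>>O=[C:5]=[O:1].F[C@H]1C[CH:6]=[CH:8][CH:7]=[CH:4]1`: its carbon is bonded to C4, which also bears the ring oxygen O1, while C6, at the other bridgehead, bears the carbonyl carbon C5. The step drawn here, read from left to right, is a retro-Diels-Alder loss of carbon dioxide from the bicyclic adduct of a 2-pyrone and an alkene. In the adduct, three bridges of two atoms each link the bridgeheads C4 and C6: O1 with C5, the carbon that carries the carbonyl oxygen; C7 with C8, joined by a double bond; and a methylene carbon, bonded to C6, with the fluorine-bearing carbon. Each bridgehead carries one hydrogen. Two bonds break, C6-C5 and C4-O1, and the bridge of O1 and C5 leaves as carbon dioxide, `O=[C:5]=[O:1]`. O1-C5 rises to a double bond. C6-C8 and C7-C4 each rise to a double bond, and C8-C7 drops to a single bond. The six carbons left form the ring of the diene `F[C@@H]1C=CC=CC1`. As its zero a barrier has the reactant at its lowest located minimum; every structure stays as optimised in the gas phase; a solvent model changes the energy alone; all barriers rest on electronic energies from B3LYP-D3(BJ)/def2-SVP. For this step the calculation gives a barrier of 31.1 kcal/mol in a conductor-like polarizable continuum model of acetonitrile and of 31.4 kcal/mol in the SMD (solvation model based on density) continuum model of acetonitrile, a shift of +0.3 kcal/mol with the change of model. Taking the 400 counted steps of the class together, the shifts centre on a median of +0.3 kcal/mol, with eight of ten inside +0.1 kcal/mol to +0.4 kcal/mol; this step belongs to those counted and lies within that span. Should a further step of the class come up, the class's rule gives that step's barrier in the SMD model of acetonitrile as the one in the conductor-like model of acetonitrile plus 0.3 kcal/mol, plus or minus 0.2 kcal/mol, the farthest that the span runs from its median; what the margin covers is the shift's spread among the counted steps, not a model's error; at 0.2 kcal/mol the margin is over half of the median's 0.3 kcal/mol: the rule says which way the barrier shifts rather than how far. For the step at hand, 31.1 kcal/mol plus 0.3 kcal/mol gives 31.4 kcal/mol, the very value computed in the SMD model of acetonitrile, to the tenth; had nothing been added, 0.3 kcal/mol would lie between the two. On the same geometries the more reliable ωB97M-V/def2-TZVP puts this step's gas-phase barrier 7.2 kcal/mol higher than B3LYP-D3(BJ)/def2-SVP does.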